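Notes to self on `C=[C:8](C)[NH:5]/[C:7](C)=[N:3]/C>>[H]/[N:5]=[C:7](\C)[N:3](C)[C:8](=C)C`. Reading the reactant `C=[C:8](C)[NH:5]/[C:7](C)=[N:3]/C` as drawn: N5 carries a hydrogen and sits between C8 and C7. C8 is the inner carbon of an isopropenyl group, bearing a methyl group and a terminal methylene. C7 bears a methyl group and is double-bonded to N3, and N3 has a methyl group of its own. In the product `[H]/[N:5]=[C:7](\C)[N:3](C)[C:8](=C)C` the isopropenyl group stands on N3, and N5 keeps its hydrogen.

The bookkeeping is short. N3-C8 forms. C8-N5 breaks. C7-N5 rises to a double bond, and N3-C7 drops to a single bond. The isopropenyl carbon moves from one nitrogen of the N5, C7, N3 unit to the other, and the hydrogen stays where it is. At the saddle point the reacting atoms N5, C7, N3 and C8 form a ring of four atoms. The saddle point and the minima on both sides were optimised at B3LYP-D3(BJ)/def2-SVP; every other level named below is a single point on those structures.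

Questions for later use: how high is the barrier of this step, and how does the number differ when another level is put on the same structures? A convention comes before any energy: what follows is electronic energy at B3LYP-D3(BJ)/def2-SVP in the gas phase wherever nothing else is named, with each barrier counted from the minimum at the reactant end of the path.

Shifts before absolute numbers. For the dispersion term on its own, at B3LYP-D3(BJ)/def2-SVP, in electronic energy, the D3(BJ) dispersion term moves the barrier, counted from the minimum at the reactant end of the path, by 0.3 kcal/mol, which counts as about the same. Going on to the next level, set against B3LYP-D3(BJ)/def2-SVP, M06-2X/def2-TZVP//B3LYP-D3(BJ)/def2-SVP moves the barrier, counted from the minimum at the reactant end of the path, by 0.5 kcal/mol, which counts as about the same, both in electronic energy in the gas phase. For the remaining one, set against B3LYP-D3(BJ)/def2-SVP, ωB97M-V/def2-TZVP//B3LYP-D3(BJ)/def2-SVP lowers the barrier, counted from the minimum at the reactant end of the path, by 1.9 kcal/mol, both in electronic energy in the gas phase.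

Now the barriers themselves, in the same order of levels: keeping the structures of the saddle point and of the minima on both sides as B3LYP-D3(BJ)/def2-SVP gave them, the barrier in electronic energy above the minimum at the reactant end of the path in the gas phase is 58.0 kcal/mol at B3LYP-D3(BJ)/def2-SVP, 58.4 kcal/mol at B3LYP/def2-SVP, 58.6 kcal/mol at M06-2X/def2-TZVP and 56.1 kcal/mol at ωB97M-V/def2-TZVP.

What about the energy between the two ends? At the geometry's own level the calculation finds a reaction energy of 2.8 kcal/mol in electronic energy between the minima at the two ends of the path at B3LYP-D3(BJ)/def2-SVP in the gas phase. With the dispersion term left out comes a reaction energy of 4.2 kcal/mol in electronic energy between the minima at the two ends of the path at B3LYP/def2-SVP//B3LYP-D3(BJ)/def2-SVP in the gas phase. The next single point has a reaction energy of 0.7 kcal/mol in electronic energy between the minima at the two ends of the path at M06-2X/def2-TZVP//B3LYP-D3(BJ)/def2-SVP in the gas phase. The final entry of these notes is a reaction energy of 0.4 kcal/mol in electronic energy between the minima at the two ends of the path at ωB97M-V/def2-TZVP//B3LYP-D3(BJ)/def2-SVP in the gas phase.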